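Take the structures as drawn, `COc1ccc(cc1)C1=NN([C@@H](c2n(c(n[c:2]2[Cl:7])CCCC)C)C1)C(=O)C.C1CC[NH:8]C1>>n1(c([C@H]2CC(=NN2C(C)=O)c2ccc(OC)cc2)[c:2](nc1CCCC)[NH+:8]1CCCC1)C.[Cl-:7]`, and look at C2: it carries Cl7, and its two ring neighbours are a nitrogen with no substituent and a carbon bearing a side ring. The ring around C2 has five atoms, two of them nitrogen. The side ring also has five atoms, and an acetyl group sits on one of its nitrogens. Now look at the partner. N8 sits in a saturated ring of five atoms and carries one hydrogen. On the product side, C2-N8 forms and C2-Cl7 breaks, N8 bears a positive formal charge, and Cl7 stands alone as chloride. As drawn, the step is an attack of a neutral amine on a chlorine-bearing heteroaryl carbon.

What do you call the barrier of this step? Which kind of energy do you quote, and from which zero do you count?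

Here numbers mean gas-phase electronic energy, counted from the isolated molecules, if nothing else is said. OrbMol v2 (a neural network potential) yielded both energies and geometries.

So how high is it? The calculation gives a 33.2 kcal/mol barrier in electronic energy above the isolated molecules. The path was followed from a single starting conformer.

What happens when you change the kind of energy? The treatment of low modes after Grimme gives each vibration an entropy between that of a harmonic oscillator and that of a free rotor, nearer the rotor the softer the vibration, while zero-point energy and enthalpy stay harmonic. With that treatment you get a 47.4 kcal/mol barrier in free energy (298 K and 1 atm, Grimme's treatment of low modes) above the separated molecules. Put as a shift, the barrier measured from the separated molecules goes up by 14.2 kcal/mol once free energy replaces electronic energy.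

And the zero? You have two partners here, and they offer you a second one. On that count you read a 42.5 kcal/mol barrier in electronic energy above the two partners' complex. Counting from the complex of both partners instead of the separated molecules puts 9.3 kcal/mol on the electronic barrier. The free-energy figure on this second zero is a 43.0 kcal/mol barrier in free energy above the complex of both partners.

Where does the step lead? It has a reaction energy that comes to 1.0 kcal/mol in electronic energy between the two end minima, where the products stay together as an ion pair (from the complex, not from the isolated molecules). The potential mimics ωB97M-V in def2-TZVPD. To agree with DFT on similar steps, the energy of the saddle point was lowered by three tenths of a kcal/mol.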